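`C[Si](C)(C)[N:8]=[N+:1]=[N-:5].C[C:7](C)=[CH2:9]`

In every member the azide is `C[Si](C)(C)[N:8]=[N+:1]=[N-:5]`, with a trimethylsilyl group on N8, N1 in the middle of the three nitrogens and N5 at the free end. The alkene always has a methylene carbon, C9, that bears two hydrogens. Its partner C7 bears one methyl group and a second group, the position that varies. The reaction of the methyl member serves as the template: `C[Si](C)(C)[N:8]=[N+:1]=[N-:5].C[C:7](C)=[CH2:9]>>C[Si](C)(C)[N:8]1[N:1]=[N:5][C:7](C)(C)[CH2:9]1`. Two bonds form, N8-C9 and N5-C7, and the reacting atoms make a ring of five atoms at the transition state. N8-N1 drops to a single bond, and so does C9-C7. The product of the methyl member is `C[C:7]1(C)[CH2:9][N:8]([Si](C)(C)C)[N:1]=[N:5]1`, with C7 and C9 neighbours in the ring, the silyl group on N8, and a double bond between N1 and N5. The same bonds change in all five members.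

The varied group sits directly on a reacting atom: C7, the carbon that takes N5. It stands one atom away from C9, the carbon that takes N8. The alkenes are `[CH2:9]=[C:7](C)C` for the methyl member, `[CH2:9]=[C:7](C)C=O` for the formyl member, `[CH2:9]=[C:7](C)C#N` for the cyano member, `[CH2:9]=[C:7](C)OC` for the methoxy member and `[CH2:9]=[C:7](C)C(C)=O` for the acetyl member. As drawn they fall into three groups. The formyl and acetyl groups join C7 through a carbonyl carbon, which bears a hydrogen in the first and a methyl group in the second. The cyano group joins C7 through a carbon with a carbon-nitrogen triple bond. Each of these three places a multiple bond right beside the double bond of the alkene. The methoxy group joins C7 through an oxygen atom that carries a methyl group. The methyl group joins it through a carbon with three hydrogens. In the product C7 is a ring carbon with two different groups in four members, and with two methyl groups in the methyl member.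

From the structures alone one would expect the barrier to depend on what the group on C7 does to the alkene. The forecaster mistook N5 for the nucleophilic end, which in an azide is the substituted nitrogen, here N8. It argued that an acceptor on C7 would narrow the frontier orbital gap and polarize the alkene in the sense that this pairing of atoms wanted. The forecaster judged formyl the strongest acceptor and expected the lowest barrier from it. The acetyl group was thought to be a slightly weaker acceptor of the same kind, so the acetyl member should come second. The forecaster reasoned that the linear triple bond would overlap less well with the charge developing at C7, so the cyano member should come third. The forecaster argued that the methyl member had no polarization to help either new bond, so its barrier should be high. The forecaster reasoned that the oxygen of the methoxy group would make C7 electron-rich (probably a mistake, since such a donor enriches the far carbon, C9), so that member should have the highest barrier of all.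

Energies are given in electronic energy at ωB97M-V/def2-TZVP//B3LYP-D3(BJ)/def2-SVP in the gas phase, unless something else is named, and a barrier is counted from the separated molecules. The blind forecast that the barriers would rise in the order the formyl member, the acetyl member, the cyano member, the methyl member and the methoxy member does not hold: in rising order of the barrier in electronic energy above the separated molecules at ωB97M-V/def2-TZVP//B3LYP-D3(BJ)/def2-SVP in the gas phase: the acetyl member, 19.0 kcal/mol; the formyl member, 20.8 kcal/mol; the cyano member, 21.9 kcal/mol; the methyl member, 24.8 kcal/mol; the methoxy member, 29.6 kcal/mol. The calculation gives a range of 10.6 kcal/mol between the lowest and the highest value of the barrier in electronic energy above the separated molecules at ωB97M-V/def2-TZVP//B3LYP-D3(BJ)/def2-SVP in the gas phase in the series.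

The energy of the overall reaction is the first quantity to set beside these barriers. In rising order of the reaction energy in electronic energy between the separate, relaxed molecules of the two sides at ωB97M-V/def2-TZVP//B3LYP-D3(BJ)/def2-SVP in the gas phase: the methyl member, -24.2 kcal/mol; the acetyl member, -23.0 kcal/mol; the methoxy member, -21.5 kcal/mol; the formyl member, -20.4 kcal/mol, and the cyano member, -20.2 kcal/mol, about the same. Does the reaction energy go along with the barrier in these five members?

Among the five members, in five of the nine pairs that differ in both, the lower barrier in electronic energy above the separated molecules at ωB97M-V/def2-TZVP//B3LYP-D3(BJ)/def2-SVP in the gas phase goes with the higher reaction energy between the separate, relaxed molecules of the two sides, in the other four with the lower: the two do not go one way together; in one further pair the barrier differs though the reaction energy does not.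

Now the two new bonds. Charges are IAO charges and bond orders are Wiberg bond orders in the IAO basis, at B3LYP-D3(BJ)/def2-SVP. The transition state is early in all five members. Each member has two distances to set side by side, one at each end of the azide. Start with the two members whose group on C7 has single bonds throughout. N8-C9 at the transition state of the methyl member, 2.12 Å, and N5-C7, 2.13 Å, are about the same, while N5-C7 at the transition state of the methoxy member, 2.13 Å, is longer than N8-C9, 2.09 Å. Next come the three members with a multiple bond in the group on C7. N8-C9 at the transition state of the formyl member, 1.97 Å, is shorter than N5-C7, 2.26 Å; N8-C9 at the transition state of the acetyl member, 2.00 Å, is shorter than N5-C7, 2.23 Å; N5-C7 at the transition state of the cyano member, 2.21 Å, is longer than N8-C9, 2.00 Å. Does the N8-C9 distance at the transition state go along with the barrier?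

Among the five members, in every pair that differs in both, the lower barrier in electronic energy above the separated molecules at ωB97M-V/def2-TZVP//B3LYP-D3(BJ)/def2-SVP in the gas phase goes with the shorter N8-C9 distance at the transition state; in four further pairs the barrier differs though that distance does not.

Now the charges. At the silyl-bearing end of the azide, in rising order of the charge on N8 at the transition state: the methoxy member, -0.44 e, and the methyl member, -0.44 e, about the same; the acetyl member, -0.41 e, and the cyano member, -0.41 e, and the formyl member, -0.40 e, about the same. Across the forming bond, in rising order of the charge on C9 at the transition state: the methoxy member, -0.30 e; the methyl member, -0.25 e; the acetyl member, -0.21 e, and the cyano member, -0.21 e, and the formyl member, -0.21 e, about the same. On the carbon that meets N5, in rising order of the charge on C7 at the transition state: the formyl member, -0.07 e, and the acetyl member, -0.06 e, and the cyano member, -0.05 e, about the same; the methyl member, 0.03 e; the methoxy member, 0.21 e. Does the charge on C7 at the transition state go along with the barrier?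

Among the five members, in every pair that differs in both, the lower barrier in electronic energy above the separated molecules at ωB97M-V/def2-TZVP//B3LYP-D3(BJ)/def2-SVP in the gas phase goes with the more negative charge on C7 at the transition state; in three further pairs the barrier differs though that charge does not.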